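`C[N:9]([CH:1]=O)[C@@H:2](C)[CH:4]=O`

Four bonds have to change in this step. C2-C1 forms and N9-C4 forms; C2-C4 breaks and N9-C1 breaks. The whole of it reads `C[N:9]([CH:1]=O)[C@@H:2](C)[CH:4]=O>>C[N:9]([CH:4]=O)[C@H:2](C)[CH:1]=O`.

What does that amount to in the drawn structures? In `C[N:9]([CH:1]=O)[C@@H:2](C)[CH:4]=O` the nitrogen N9 carries a methyl group, the formyl carbon C1 and the stereocentre C2; C2 in turn carries a methyl group and the aldehyde carbon C4. The two formyl carbons trade places. C1 leaves the nitrogen for C2, and C4 leaves C2 for the nitrogen. N9 and C2 stay bonded to each other throughout.

What comes out? The product `C[C@H:2]([CH:1]=O)[N:9](C)[CH:4]=O` has the same connectivity as the starting molecule `C[C@@H:2]([CH:4]=O)[N:9](C)[CH:1]=O`, with the opposite descriptor at C2. The two ends of the path are mirror images of each other.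

What shape does the saddle point take? The reacting atoms N9, C1, C2 and C4 form a ring of four atoms there. The structures of the saddle point and of the minima on both sides were optimised at B3LYP-D3(BJ)/def2-SVP in the gas phase; the remaining levels are single points on those structures.

How high is the barrier for such a double exchange, and how does the number differ from one level to another? A convention comes ahead of the energies: barriers are counted from the minimum at the reactant end of the path; unless something else is named they are given in electronic energy, in the gas phase, at B3LYP-D3(BJ)/def2-SVP.

Now the barrier itself. Keeping the structures of the saddle point and of the minima on both sides as B3LYP-D3(BJ)/def2-SVP gave them, the barrier in electronic energy above the minimum at the reactant end of the path in the gas phase is 79.4 kcal/mol at B3LYP-D3(BJ)/def2-SVP, 77.9 kcal/mol at M06-2X/def2-TZVP and 79.6 kcal/mol at ωB97M-V/def2-TZVP.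

What separates the two ends of the path in energy? At the level of the geometries the calculation gives a 0.0 kcal/mol reaction energy in electronic energy between the minima at the two ends of the path at B3LYP-D3(BJ)/def2-SVP in the gas phase. The M06-2X single points yield a 0.0 kcal/mol reaction energy in electronic energy between the minima at the two ends of the path at M06-2X/def2-TZVP//B3LYP-D3(BJ)/def2-SVP in the gas phase. From the third level comes a 0.1 kcal/mol reaction energy in electronic energy between the minima at the two ends of the path at ωB97M-V/def2-TZVP//B3LYP-D3(BJ)/def2-SVP in the gas phase.

How do the barriers stand against that of the geometries' own level? For the M06-2X single points, going from B3LYP-D3(BJ)/def2-SVP to M06-2X/def2-TZVP//B3LYP-D3(BJ)/def2-SVP, in electronic energy in the gas phase, lowers the barrier, counted from the minimum at the reactant end of the path, by 1.5 kcal/mol. For the third level, going from B3LYP-D3(BJ)/def2-SVP to ωB97M-V/def2-TZVP//B3LYP-D3(BJ)/def2-SVP, in electronic energy in the gas phase, moves the barrier, counted from the minimum at the reactant end of the path, by 0.3 kcal/mol, which counts as about the same.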